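`Cl[C:4]([CH:9]=[CH2:8])=[CH2:6].c1ccc([C:3](c2ccccc2)=[S:2])cc1`

Which bonds have to be made and broken here: C8-C3, C6-S2, anything else? You can read that off the drawing: `Cl[C:4]([CH:9]=[CH2:8])=[CH2:6].c1ccc([C:3](c2ccccc2)=[S:2])cc1>>Cl[C:4]1=[CH:9][CH2:8][C:3](c2ccccc2)(c2ccccc2)[S:2][CH2:6]1`. The step drawn here, read from left to right, is a hetero-Diels-Alder reaction of a diene with a thiocarbonyl compound.

What do you have on the left? There are two molecules. The diene is `[CH2:8]=[CH:9][C:4](=[CH2:6])Cl`, a chain of four carbons in the order C6, C4, C9, C8, with double bonds at C4-C6 and C8-C9 and a single bond at C9-C4. The partner is thiobenzophenone, `[S:2]=[C:3](c1ccccc1)c1ccccc1`, whose carbon C3 carries a double bond to sulfur S2. And on the right? There is one molecule, `ClC1=CCC(c2ccccc2)(c2ccccc2)SC1`, a six-membered ring with one sulfur atom in it.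

Now the changes, bond by bond. C8-C3 forms, and C6-S2 forms: each new bond runs from an end of the diene to one atom of the thiocarbonyl unit. Does any bonded pair of atoms come apart entirely? None does; what is gone is three double bonds as drawn. C4-C6 drops to a single bond, C8-C9 drops to a single bond, and C3-S2 drops to a single bond. C9-C4 rises to a double bond, the one double bond of the new ring.

What sits at the reacting atoms? C6 and C8 are methylene ends, each with two hydrogens. C4 bears the chlorine, and C9 bears one hydrogen. C3 bears two phenyl rings and no hydrogen.

By reaction energy is meant the difference between the separate, relaxed molecules of the two sides; one set of geometries, optimised at B3LYP-D3(BJ)/def2-SVP, serves both levels; electronic energies in the gas phase are used throughout. At M06-2X/def2-TZVP this step's reaction energy is -34.0 kcal/mol; at ωB97M-V/def2-TZVP it is -37.2 kcal/mol, a shift of -3.2 kcal/mol. Over 160 counted steps of this class, the shift has a median of -2.8 kcal/mol, eight of ten from -4.3 kcal/mol to -1.4 kcal/mol; among those counted, this step lies inside that span. For a further step of this class, the reaction energy at ωB97M-V/def2-TZVP is estimated as the one at M06-2X/def2-TZVP less 2.8 kcal/mol, usually to within 1.5 kcal/mol, that span's farthest reach from its median; that margin is on the change of level alone; 1.5 kcal/mol of margin on a median of 2.8 kcal/mol is more than half: what carries to a further step is the direction of the shift more than its size. Applied to this step, the rule turns -34.0 kcal/mol into -36.8 kcal/mol (less 2.8 kcal/mol); the value computed at ωB97M-V/def2-TZVP is -37.2 kcal/mol; the two values lie 0.4 kcal/mol apart, inside the margin; taken over unchanged, the value at M06-2X/def2-TZVP would lie 3.2 kcal/mol from the one at ωB97M-V/def2-TZVP.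

How often such an estimate holds was counted on some computed cases of the class; for further cases it may hold less often.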